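`[N-:1]=[N+:7]=[O:3].CN(C)C(=O)[CH:4]=[CH2:5]>>CN(C)C(=O)[C@H:4]1[O:3][N:7]=[N:1][CH2:5]1`

`[N-:1]=[N+:7]=[O:3].C1CC1[CH:4]=[CH2:5]>>C1CC1[C@@H:4]1[O:3][N:7]=[N:1][CH2:5]1`

As drawn, from left to right, either reaction is a 1,3-dipolar cycloaddition of nitrous oxide to an alkene.

The single change between the two structures is the group on C4. The dimethylcarbamoyl member has a carbonyl carbon bonded to C4, and that carbon also carries a nitrogen with two methyl groups. The cyclopropyl member has a three-membered carbon ring there, attached through one ring carbon. The rest of the drawing is shared, so one description does for both. Nitrous oxide is a three-atom chain, N1, N7, O3, with N7 in the middle, a formal positive charge on N7 and a formal negative charge on N1. The alkene has C4, bearing one hydrogen and the varied group, double-bonded to C5, a methylene end. Two bonds form: O3-C4 and N1-C5. O3-N7 drops to a single bond, and so does C4-C5; no bond breaks outright. Note for later: the varied group sits directly on C4, an atom that gains a bond, and it is attached to none of the other reacting atoms. Each product is a five-membered ring running O3, N7, N1, C5, C4 and back to O3, with a nitrogen-nitrogen double bond in the ring. The varied group stays on C4, outside the ring.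

At 1.0 kcal/mol or less a gap counts as too close to call; both kinds of energy are computed on one set of geometries, optimised at B3LYP-D3(BJ)/def2-SVP, with the harmonic frequencies from there; for either member a barrier is the height above the separated molecules; the numbers compared are barriers at B3LYP-D3(BJ)/def2-SVP in the gas phase; for the free energies every molecule counts as an ideal gas at 1 atm and 298.15 K; at the saddle point the two molecules move as one: of two molecules' translation and rotation only one molecule's is left, and the free energy counts that loss where the electronic energy does not.

In electronic energy the calculation gives 21.1 kcal/mol for the dimethylcarbamoyl member and 22.4 kcal/mol for the cyclopropyl member, a gap of 1.3 kcal/mol with the dimethylcarbamoyl member as the lower.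

For the dimethylcarbamoyl member the barrier in free energy is 33.4 kcal/mol, for the cyclopropyl member it is 34.0 kcal/mol: the two lie 0.6 kcal/mol apart, too close to call.

The barriers move by +12.3 kcal/mol for the dimethylcarbamoyl member and by +11.6 kcal/mol for the cyclopropyl member between electronic energy and free energy; with its sign, as the cyclopropyl member's barrier less the dimethylcarbamoyl member's, the gap reads +1.3 kcal/mol and then +0.6 kcal/mol: a move of 0.7 kcal/mol.

Across 107 counted pairs of 124 reactions in this class, a gap moves by 0.3 kcal/mol in the median where a barrier moves by 12.0 kcal/mol (sizes alone), and by 0.7 kcal/mol or less in eight pairs of ten; of the 56 pairs whose gap is called in electronic energy, the order in free energy is the same in 50, the reverse in none and too close to call in 6; this pair is one of those counted.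

For a further pair of this class, the gap in electronic energy carries over to free energy as it is, within 0.7 kcal/mol in eight cases of ten; against a gap's 0.3 kcal/mol, a barrier's own median move is 12.0 kcal/mol: twice as much or more; none of these numbers says how accurate the harmonic treatment is.

For this pair the gap's move is 0.7 kcal/mol: within the 0.7 kcal/mol that covers eight cases of ten; the order of the two is called in electronic energy and too close to call in free energy.

How often such an estimate holds was counted on some computed cases of the class; for further cases it may hold less often.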